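Student: Which bonds have to be made and broken in this reaction: `C[C:9](C#N)=[N+:4]=[N-:3].C[C:2](C)=[S:8]>>C[C@@:9]1(C#N)[N:4]=[N:3][C:2](C)(C)[S:8]1`?

Tutor: Two bonds have to form, C9-S8 and N3-C2. C9-N4 drops to a single bond, and S8-C2 drops to a single bond as well. Let us read the drawing slowly, atom by atom. On the left, C9 carries a methyl group and a cyano group and is joined to N4, and N4 is joined to the end nitrogen N3. N4 bears a positive formal charge and N3 a negative one. In the other molecule, C2 carries two methyl groups and is double-bonded to S8. On the right, N3 is bonded to C2 and S8 to C9, so a ring closes, and it holds five atoms: C9, N4, N3, C2 and S8. Neither N4 nor N3 bears a formal charge there, and the two are drawn double-bonded on both sides of the arrow. C9 now has four neighbours: its methyl carbon, its cyano carbon, N4 and S8. C2 also has four: its two methyl carbons, N3 and S8.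

The step drawn here, read from left to right, is a 1,3-dipolar cycloaddition of a diazo compound to a thiocarbonyl group.

Before we follow the path, a word on the conventions: the level is B3LYP-D3(BJ)/def2-SVP in the gas phase, the energies are given in electronic energy and a barrier is counted from the complex of the two partners, unless something else is named. Likewise, the bond orders are of Wiberg's kind, in the IAO basis and the charges are IAO charges.

Look at the two pairs of atoms that must bond, C9 with S8 and N3 with C2. In the calculation, 2% of the way along the stretch of the path in which the bonds change, the electronic energy at B3LYP-D3(BJ)/def2-SVP in the gas phase lies 4.2 kcal/mol above the complex of the two partners; C9-S8 measures 2.84 Å (bond order 0.05), N3-C2 measures 2.62 Å (0.06).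

Where does the transition state lie? The transition state is reached at 41% of the stretch of the path in which the bonds change.

How high is that saddle point? The calculation gives a 10.6 kcal/mol barrier at B3LYP-D3(BJ)/def2-SVP in the gas phase, in electronic energy, above the complex of the two partners. Beside it stands a 12.2 kcal/mol barrier at ωB97M-V/def2-TZVP//B3LYP-D3(BJ)/def2-SVP in the gas phase, in electronic energy, above the complex of the two partners.

Is that transition state early or late? Early or late is judged here by the bond orders: on average the two forming bonds have come 32% of their way at the transition state (early under 40%, late over 60%), which makes it early; the place on the way, in per cent of the stretch, is a second measure.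

Now come back to the same pairs, C9 with S8 and N3 with C2. Then, 51% of the way along the stretch of the path in which the bonds change, the electronic energy at B3LYP-D3(BJ)/def2-SVP in the gas phase lies 9.7 kcal/mol above the complex of the two partners; C9-S8 measures 2.41 Å (bond order 0.42), N3-C2 measures 2.06 Å (0.45). The point at 51% of that stretch is not the path's end: its energy stands 29.5 kcal/mol above the minimum at the product end of the path. The whole step comes out at a -19.8 kcal/mol reaction energy at B3LYP-D3(BJ)/def2-SVP in the gas phase, in electronic energy, between the minima at the two ends of the path.

And do C9-S8 and N3-C2 change together or one after the other? Along the path N3-C2 and C9-S8 change together. This step's reaction energy is better taken from ωB97M-V/def2-TZVP, which on the same geometries gives -28.7 kcal/mol.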